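`[cH:5]1c2c(oc([c:7]1[NH:2][C:3](=[O:1])[CH2:4]Cn1ccc(=O)c(O)c1C)=O)cccc2`

The moving part is the bond C3-N2, which joins the carbonyl carbon C3 to the amide nitrogen N2 in `[cH:5]1c2c(oc([c:7]1[NH:2][C:3](=[O:1])[CH2:4]Cn1ccc(=O)c(O)c1C)=O)cccc2`. The motion is a rotation about the bond from carbon to nitrogen in an N-aryl amide. C3 carries O1 and the methylene C4, and that chain runs on through a further methylene to the ring nitrogen of a pyridinone bearing a hydroxy group and a methyl group. N2 carries H2 and C7, a ring carbon of a coumarin, and C7 stands between the lactone carbonyl carbon and C5. Behind both energies and geometries stands a neural network potential named OrbMol v2. The drawing gives the same bonds at start and end and leaves the path open. Which group on N2 faces O1 at each stage? Does C3-N2 stretch during the turn? Does N2 keep its bonds in one plane at the transition state, or does it fold? Do C3-O1 and C3-C4 respond? Does the coumarin tilt about N2-C7? How high does the barrier lie, and does the end lie above the start? The shape comes first. C7 and H2 trade places: C7 is on the side of O1 before the turn, H2 after the turn. The torsion O1-C3-N2-H2 runs from about 180° before the turn to 67° at the saddle point and to about 10° after the turn. The torsion O1-C3-N2-C7 reads -68° at the saddle point, against about 0° before the turn and about 180° after the turn. At the transition state both groups on N2 lean toward O1, one on each face of the carbonyl plane. C3-N2 is 1.36 Å before the turn, 1.44 Å at the saddle and 1.37 Å after the turn. At the transition state the angle sum at N2 comes to about 345°; it is 360° before the turn and 359° after the turn. The potential was built to copy ωB97M-V in def2-TZVPD. C3-O1 is 1.22 Å before the turn, 1.20 Å at the saddle and 1.21 Å after the turn. C3-C4 is 1.51 Å at the saddle point, against 1.52 Å before the turn and 1.52 Å after the turn. The tilt about N2-C7, counted from flat, goes from about 5° before the turn to about 25° at the saddle point and to about 35° after the turn. The energies come last. Energies are gas-phase electronic energy, measured from the starting form, unless noted. The turn demands a 19.0 kcal/mol barrier in electronic energy. The path was followed from one initial conformer. The end lies 6.3 kcal/mol above the start in electronic energy. The form after the turn meets a return barrier of 12.7 kcal/mol in electronic energy. The forward turn carries a free energy barrier of 18.6 kcal/mol at 298 K (low modes treated after Grimme). In free energy at 298 K, end minus start is 6.5 kcal/mol. Only one of the two ways over the top was computed.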